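`[CH3:4][OH:9].N#Cc1ccc(C[CH:5]=[O:8])cc1>>[CH2:4]=[O:9].N#Cc1ccc(C[CH2:5][OH:8])cc1`

`[CH3:4][OH:9].c1cc(C[CH:5]=[O:8])ccn1>>[CH2:4]=[O:9].c1cc(C[CH2:5][OH:8])ccn1`

Read from left to right, both reactions drawn here are of one class: each is an uncatalysed transfer of two hydrogens from an alcohol to a carbonyl group.

Same in the 4-cyanophenyl member and the 4-pyridyl member: the alcohol is methanol, with H4 on C4 and H9 on O9, and the partner is an aldehyde whose carbonyl group is C5 and O8. Bonds, once for both: H4-C4 breaks and H4-C5 forms; O9-H9 breaks and H9-O8 forms. C4-O9 rises to a double bond and C5-O8 drops to a single bond.

C5 carries a methylene in both aldehydes, and that methylene is bonded to a ring. The ring end is the one group that differs. In the 4-cyanophenyl member it is a benzene ring with a cyano group on the carbon opposite the one holding the methylene. In the 4-pyridyl member it is a pyridine ring with the ring nitrogen at that opposite position and no cyano group. The difference sits further off: on no atom that gains or loses a bond and on no atom next to one. The methylene and the rest of the ring lie between it and C5.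

Products: methanol becomes formaldehyde in both. Each aldehyde becomes a primary alcohol, with its ring and methylene unchanged.

The numbers compared are barriers at B3LYP-D3(BJ)/def2-SVP in the gas phase; two barriers that lie 1.0 kcal/mol or less apart count as too close to call; both kinds of energy are asked on one set of geometries, optimised at B3LYP-D3(BJ)/def2-SVP, with the harmonic frequencies from there; the zero of both barriers is the separated molecules; for the free energies every molecule counts as an ideal gas at 1 atm and 298.15 K; from two separated molecules a barrier in free energy also counts the free motion that is lost when the two move as one at the saddle point, which the electronic energy leaves out.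

The 4-cyanophenyl member comes to a barrier of 19.7 kcal/mol in electronic energy, the 4-pyridyl member to one of 20.9 kcal/mol, a gap of 1.2 kcal/mol with the 4-cyanophenyl member as the lower.

The 4-cyanophenyl member's barrier stands at 30.0 kcal/mol and the 4-pyridyl member's at 30.8 kcal/mol in free energy; with 0.8 kcal/mol between the two, the barriers are too close to call.

From electronic energy to free energy the 4-cyanophenyl member's barrier moves by +10.3 kcal/mol and the 4-pyridyl member's by +9.9 kcal/mol: the gap (the 4-pyridyl member's barrier less the 4-cyanophenyl member's) goes from +1.2 kcal/mol to +0.8 kcal/mol and so moves by 0.4 kcal/mol.

Among 250 counted pairs that 226 reactions of the class form, barriers move by 9.8 kcal/mol in the median, gaps by 0.5 kcal/mol, each taken without its sign; in eight of ten pairs the gap moves by 0.9 kcal/mol at most; of the 136 pairs whose gap is called in electronic energy, the order is kept in free energy by 110, turned round by none and too close to call for 26; this pair is one of those counted.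

With a further pair of the class in view, the gap in electronic energy stands for the gap in free energy, give or take 0.9 kcal/mol in eight cases of ten; the barriers themselves move at least twice as far: 9.8 kcal/mol in the median against 0.5 kcal/mol; none of these numbers says how accurate the harmonic treatment is.

With 0.4 kcal/mol, the move of this pair's gap lies within the 0.9 kcal/mol that eight of ten keep; the order of the two is called in electronic energy and too close to call in free energy.

How often such an estimate holds was counted on some computed cases of the class; for further cases it may hold less often.

With the geometries unchanged, a better level, ωB97M-V/def2-TZVP, gives electronic barriers of 29.3 kcal/mol for the 4-cyanophenyl member and 29.6 kcal/mol for the 4-pyridyl member.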